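`C/[C:3](=[N:8]/[O:1]N)[CH:5]=O`

A: Four atoms carry the whole change: O1, N8, C3 and C5. In the reactant `C/[C:3](=[N:8]/[O:1]N)[CH:5]=O` they already form a chain, O1 bonded to N8, N8 doubly bonded to C3, and C3 bonded to the aldehyde carbon C5.
B: And the chain's two ends are O1 and C5. What happens between them?
A: C5-O1 forms. At the saddle point the reacting atoms form a ring of four atoms.
B: Then the ring comes apart again on two sides?
A: Yes. C3-C5 breaks and O1-N8 breaks. C3 keeps its methyl group, and C3-N8, drawn double in the reactant, is drawn triple in `C[C:3]#[N:8]`. The formyl group leaves on O1, which still holds its amino group, as `N[O:1][CH:5]=O`.
B: One molecule in, two out, in a single step. Where were the structures optimised?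
A: The saddle point and the minima on both sides were optimised at B3LYP-D3(BJ)/def2-SVP in the gas phase. Every other level is a single point on those structures.
B: Then state your convention before any energy appears.
A: Here it is: unless something else is named, an energy here is an electronic energy at B3LYP-D3(BJ)/def2-SVP in the gas phase, and a barrier is counted from the minimum at the reactant end of the path.
B: How high is the climb to the four-membered saddle point, and what lies at the other end of the path?
A: The optimisation level yields a 41.7 kcal/mol barrier in electronic energy above the minimum at the reactant end of the path at B3LYP-D3(BJ)/def2-SVP in the gas phase. For the two fragments it returns a reaction energy of -39.6 kcal/mol in electronic energy between the minima at the two ends of the path at B3LYP-D3(BJ)/def2-SVP in the gas phase.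
B: Now the single points, one level after another. What does the next one say?
A: As for the barrier, going from B3LYP-D3(BJ)/def2-SVP to M06-2X/def2-TZVP//B3LYP-D3(BJ)/def2-SVP, in electronic energy in the gas phase, raises the barrier, counted from the minimum at the reactant end of the path, by 9.6 kcal/mol. The result is a 51.3 kcal/mol barrier in electronic energy above the minimum at the reactant end of the path at M06-2X/def2-TZVP//B3LYP-D3(BJ)/def2-SVP in the gas phase.
B: And the reaction energy there?
A: The same single points give a reaction energy of -44.3 kcal/mol in electronic energy between the minima at the two ends of the path at M06-2X/def2-TZVP//B3LYP-D3(BJ)/def2-SVP in the gas phase.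
B: One level remains. How does the shift read for it?
A: For this one, going from B3LYP-D3(BJ)/def2-SVP to ωB97M-V/def2-TZVP//B3LYP-D3(BJ)/def2-SVP, in electronic energy in the gas phase, raises the barrier, counted from the minimum at the reactant end of the path, by 6.5 kcal/mol. That corresponds to a 48.2 kcal/mol barrier in electronic energy above the minimum at the reactant end of the path at ωB97M-V/def2-TZVP//B3LYP-D3(BJ)/def2-SVP in the gas phase.
B: And the two ends of the path?
A: Between them the calculation finds a reaction energy of -43.3 kcal/mol in electronic energy between the minima at the two ends of the path at ωB97M-V/def2-TZVP//B3LYP-D3(BJ)/def2-SVP in the gas phase.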